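Start at the metal and at what holds on to it, then read the whole step: `Nc1nc(-c2c[c:3]([Br:4])sc2Cl)cs1.[Cu:1]<-1([O:2]C)<-[n]2c(cccc2)-c2cccc[n]21>>[Cu:1]<-1([Br:4])(<-[n]2c(cccc2)-c2[n]1cccc2)([c:3]1cc(-c2nc(sc2)N)c(s1)Cl)[O:2]C`. The ligands of Cu1 at the start include bipyridine and methoxide. The bipyridine grips Cu1 through both of its ring nitrogens, forming a chelate ring with the metal, and the methoxide sits on Cu1 through O2. The other partner in the drawing is a thiophene ring. It carries Br4 on C3, a chlorine on the other carbon beside the ring sulfur, and an aminothiazole group on the carbon next to that chlorine. The step is the cleavage of an aryl-halogen bond at a neutral copper complex, an oxidative addition. At the finish C3 and Br4 both sit on Cu1, alongside O2 and the bipyridine, and the chlorine and the aminothiazole stay in their places on the thiophene. In the drawing Cu1-C3 and Cu1-Br4 form while C3-Br4 breaks. The geometries and energies were obtained with OrbMol v2, a neural network potential. The drawing still leaves a few things open, and each gets a question here. How do the two molecules stand towards each other at the outset? The two molecules form a single complex at the start. At the start the aryl halide lies beside the complex and is not bound to Cu1, so the barrier holds its whole approach. Which spin state carries the step? All three points were treated with paired spins, as a singlet. What does the breaking bond look like along the way? C3-Br4 comes to 2.17 Å at the top, against 1.87 Å at the outset and 3.10 Å at the finish. How far along are the new bonds at the top? Cu1-C3 moves from 1.98 Å at the top to 1.89 Å at the finish. At the top Cu1-Br4 is 2.38 Å, at the finish 2.33 Å. What happens to the angle between the incoming atoms on copper? At the top the angle C3-Cu1-Br4 is 59°, at the finish 94°. And where does O2 go relative to C3? The angle O2-Cu1-C3 is 108° at the top and 87° at the finish. Does the methoxide stay in place on the metal? Cu1-O2 runs from 1.88 Å at the top to 1.83 Å at the finish. How much does the whole step cost? OrbMol v2 was fitted to ωB97M-V/def2-TZVPD, and a small network trained at that level on like steps corrected its electronic energies. The answer comes in stages, with the saddle first. The zero is the first minimum, in gas-phase electronic energy, unless noted. The path passes through a saddle point 21.9 kcal/mol above the start in electronic energy. The end lies 6.5 kcal/mol above the start in electronic energy. That leaves 15.4 kcal/mol in electronic energy for the reverse step. The thermal terms stem from the uncorrected potential. The step carries a barrier that comes to 22.8 kcal/mol in free energy (298 K, one atmosphere, low modes after Grimme). The barrier starts from a single conformer and arrangement of the partners, and a lower one is not ruled out. The free energy of the step at 298 K comes to 8.0 kcal/mol.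

Copper holds one nitrogen of the chelating ligand only loosely at the end of this step.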